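How does the barrier of this nitrone addition respond when the methylthio group on the alkyne is replaced by a trifluoromethyl group?

Start with the drawing, where the methylthio member reads `CC/[N+:9]([O-:2])=[CH:8]/c1ccccc1.CS[C:3]#[CH:4]>>CC[N:9]1[O:2][CH:4]=[C:3](SC)[C@@H:8]1c1ccccc1`. The nitrone `CC/[N+:9]([O-:2])=[CH:8]/c1ccccc1` has a phenyl group on C8 and an ethyl group on N9, and O2 is the oxygen bonded to N9. The alkyne `[CH:4]#[C:3]SC` has the methylthio group on C3, and C4 carries a hydrogen. In the other member, the alkyne is `[CH:4]#[C:3]C(F)(F)F`: the trifluoromethyl group stands on C3, and the nitrone is unchanged. Two bonds form, C8-C3 and O2-C4, and they close a ring of five atoms. C8-N9 drops to a single bond, and the triple bond C3-C4 drops to a double bond. The group that varies therefore sits directly on an atom that gains a bond, and the phenyl group sits on its new neighbour.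

The forecaster reasoned that the nitrone would react best with an electron-poor alkyne, and that its oxygen would bond to the more electrophilic alkyne carbon. It reasoned that the trifluoromethyl group would pull electron density out of the triple bond and make C4 the electrophilic site. The forecaster argued that the sulfur of the methylthio group would donate a lone pair into the triple bond and make C4 the nucleophilic end. It expected a weaker orbital interaction in that member, with the new bond to O2 working against the polarization of the alkyne. The forecaster expected the trifluoromethyl member to have the lower barrier and guessed a value for the gap.

Here the level is ωB97M-V/def2-TZVP//B3LYP-D3(BJ)/def2-SVP in the gas phase, energies are told in electronic energy and a barrier is measured from the separated molecules, save where something else is named. The blind forecast that the trifluoromethyl member would have the lower barrier holds: the barrier in electronic energy above the separated molecules at ωB97M-V/def2-TZVP//B3LYP-D3(BJ)/def2-SVP in the gas phase for the trifluoromethyl member, 10.4 kcal/mol, is lower than that for the methylthio member, 13.9 kcal/mol. The size of the difference: the blind forecast of 3.0 kcal/mol for the gap by which the trifluoromethyl member would lie below the other, both barriers taken in electronic energy above the separated molecules at ωB97M-V/def2-TZVP//B3LYP-D3(BJ)/def2-SVP in the gas phase, came out 0.5 kcal/mol too small, which counts as a hit. Put as one step from member to member, the barrier in electronic energy above the separated molecules at ωB97M-V/def2-TZVP//B3LYP-D3(BJ)/def2-SVP in the gas phase of the methylthio member lies 3.5 kcal/mol above that of the trifluoromethyl member.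

Now look at each transition state. The bond orders are of Wiberg's kind, in the IAO basis, at B3LYP-D3(BJ)/def2-SVP. The varied group stands on C3. The bond to ask about next is therefore C8-C3, and then O2-C4 at the far end of the alkyne. Taking both bonds in one view, the two members are about the same in the C8-C3 distance, the O2-C4 distance, the share of its change in bond order that C8-C3 has made and the share of its change in bond order that O2-C4 has made, all at the transition state. As for the position along the path, the transition state is early in both members.

The step ends in the ring products `CCN1OC=C(SC)[C@@H]1c1ccccc1` and `CCN1OC=C(C(F)(F)F)[C@H]1c1ccccc1`. For these two endpoints, the reaction energy in electronic energy between the separate, relaxed molecules of the two sides at ωB97M-V/def2-TZVP//B3LYP-D3(BJ)/def2-SVP in the gas phase for the trifluoromethyl member, -52.8 kcal/mol, is lower than that for the methylthio member, -48.0 kcal/mol. Beside the first pair of barriers stands a second pair: the barrier in electronic energy above the separated molecules at B3LYP-D3(BJ)/def2-SVP in the gas phase for the methylthio member, 9.4 kcal/mol, is higher than that for the trifluoromethyl member, 5.5 kcal/mol.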